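`N#CC[C:1]#[N+:3][S-:2].C[C:7]1=[CH:9]CCC1=O>>C[C@:7]12C(=O)CC[C@H:9]1[S:2][N:3]=[C:1]2CC#N`

`N#CC[C:1]#[N+:3][S-:2].CO[C:7]1=[CH:9]CCC1=O>>CO[C@@:7]12C(=O)CC[C@@H:9]1[S:2][N:3]=[C:1]2CC#N`

The pair shown is made of two reactions of a single class: from left to right as drawn, a 1,3-dipolar cycloaddition of a nitrile sulfide to an alkene each time.

The single change between the two structures is the group on C7: a methyl group in the methyl member, a methoxy group in the methoxy member. On the left-hand side of each reaction stand two molecules. One is the nitrile sulfide common to both, a chain in which S2 is bound to N3 and N3 to C1, and C1 carries a cyanomethyl group. The other is a five-membered ring ketone with a double bond between C7 and C9, and C7 stands next to the carbonyl carbon. On the right-hand side stands one molecule with two rings. It has two new bonds, C1-C7 and S2-C9, and no bond between two atoms is gone. C7-C9 drops to a single bond, and C1-N3, drawn triple on the left-hand side, is drawn double on the right-hand side. C1, N3, S2, C9 and C7 now make up a five-membered ring, which shares C7-C9 with the ketone ring. The changed group stands directly on C7, an atom whose bonds change, bound through carbon in the methyl member and through oxygen in the methoxy member. On the left-hand side C7 is a carbon of the double bond; on the right-hand side it is a ring-fusion carbon that holds the new bond to C1.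

Lower means further towards the negative; at 1.0 kcal/mol or less apart, two reaction energies are too close to call; the four reaction energies are computed at B3LYP-D3(BJ)/def2-SVP for the gas phase; a reaction energy is, for both members, the difference between the separate, relaxed molecules of the two sides, left-hand side subtracted from right-hand side; the same structures, optimised at B3LYP-D3(BJ)/def2-SVP, are used for both kinds of energy, and the harmonic frequencies come from that level; the conditions behind a free energy are an ideal gas at 1 atm for each molecule, and 298.15 K; both reactions join two molecules into one; the entropy lost with the free motion of two molecules enters only the free energy, with a plus sign.

The reaction energies in electronic energy are -46.0 kcal/mol (the methyl member) and -42.5 kcal/mol (the methoxy member), so that the methyl member lies 3.5 kcal/mol lower.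

In free energy the reaction energy of the methyl member is -27.0 kcal/mol and that of the methoxy member -24.8 kcal/mol; the two differ by 2.2 kcal/mol, with the methyl member the lower.

Run the methoxy member's reaction forwards and the methyl member's backwards, on paper: the energy of that exchange is the methoxy member's reaction energy less the methyl member's.

The step from electronic energy to free energy changes the reaction energy of the methyl member by +19.0 kcal/mol and that of the methoxy member by +17.7 kcal/mol: the difference goes from +3.5 kcal/mol to +2.2 kcal/mol, a change of 1.3 kcal/mol.

For 1,131 pairs from 621 reactions of the class, a pair's difference changes by a median of 0.7 kcal/mol, against 17.4 kcal/mol for a reaction energy alone, both as sizes; in eight pairs out of ten the change is 1.4 kcal/mol or less; for the 879 pairs that can be ranked in electronic energy, the ranking in free energy is the same in 802, reversed in none and too close to call in 77; that count includes this pair.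

For one more pair from the class, the difference in free energy can be put equal to the one in electronic energy, a rule that is off by 1.4 kcal/mol or less eight times out of ten; the ranking is kept in 802 of 879 ranked pairs; the 0.7 kcal/mol of a difference compares with 17.4 kcal/mol for a reaction energy on its own: at least double; what is measured is the change of the kind of energy, not the error of the harmonic treatment.

This pair's own difference changes by 1.3 kcal/mol between the two settings, within the rule's 1.4 kcal/mol; in electronic energy as in free energy, the lower reaction energy belongs to the methyl member.

How often such an estimate holds was counted on some computed cases of the class; for further cases it may hold less often.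

The electronic reaction energies are better taken from ωB97M-V/def2-TZVP, which on the same geometries gives -53.6 kcal/mol for the methyl member and -50.2 kcal/mol for the methoxy member.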